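`CO[B:6](OC)[CH2:7]/[CH:9]=[CH:5]/Cl.[CH2:1]=[O:4]`

C7-B6 has to break, and C5-C1 and B6-O4 have to form, in the reaction `CO[B:6](OC)[CH2:7]/[CH:9]=[CH:5]/Cl.[CH2:1]=[O:4]>>CO[B:6](OC)[O:4][CH2:1][C@H:5](Cl)[CH:9]=[CH2:7]`. As drawn, from left to right, this step is an allylboration of an aldehyde.

What are the two molecules on the left? The boron compound `CO[B:6]([CH2:7]/[CH:9]=[CH:5]/Cl)OC` carries two methoxy groups on B6, and its third bond is to the methylene carbon C7. C7 is joined to C9, and C9 is double-bonded to C5, which bears a chlorine and a hydrogen. The double bond is drawn trans, with C7 and the chlorine on opposite sides. The partner `[CH2:1]=[O:4]` is formaldehyde, with C1 double-bonded to O4 and two hydrogens on C1.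

What stands on the right? There is one molecule, `[CH2:7]=[CH:9][C@@H:5](Cl)[CH2:1][O:4][B:6](OC)OC`, a borate ester in which B6 has three oxygens as neighbours: those of the two methoxy groups and O4.

Which other bonds differ between the two sides? O4-C1 drops to a single bond, C5-C9 drops to a single bond, and C9-C7 rises to a double bond. C7 and C9 make up a vinyl group on C5.

What sits at C5 on the product side? It bears four different groups: a hydrogen, the chlorine, the vinyl group and the methylene carbon C1, which carries O4. This stereocentre is drawn with one definite configuration.

All energies are electronic energies in the gas phase; the geometries come from B3LYP-D3(BJ)/def2-SVP and stay the same at both levels; by reaction energy is meant the difference between the separate, relaxed molecules of the two sides. For this step the calculation gives a reaction energy of -52.5 kcal/mol at M06-2X/def2-TZVP and of -49.7 kcal/mol at ωB97M-V/def2-TZVP: the reaction energy shifts by +2.8 kcal/mol. For this class (98 counted steps), the same change of level shifts the reaction energy by +2.6 kcal/mol in the median, by +2.1 kcal/mol to +3.1 kcal/mol in eight of ten; this step, one of those counted, lies inside that span. For a further step in this class, its reaction energy at M06-2X/def2-TZVP plus 2.6 kcal/mol stands for the one at ωB97M-V/def2-TZVP, allowing 0.5 kcal/mol, that span's farthest reach from its median; that margin is on the change of level alone. Worked on this step, -52.5 kcal/mol plus 2.6 kcal/mol makes -49.9 kcal/mol; the value computed at ωB97M-V/def2-TZVP is -49.7 kcal/mol; the difference, 0.2 kcal/mol, is inside the margin.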